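Start with what sits around the reacting atoms in `CC[C:7](=[O:6])/[C:5](OC(C)=O)=[C:3](/C)[O:8][SiH3:4]>>CC/[C:7]([O:6][SiH3:4])=[C:5](\OC(C)=O)[C:3](C)=[O:8]`. On the left, C7 carries an ethyl group and a double bond to O6. Its neighbour C5 carries the ester group, and C3 carries a methyl group and O8, which holds the silyl group. On the right, the silyl group sits on O6, and C3 with its methyl group is the ketone carbon.

What has to change? O6-Si4 forms and O8-Si4 breaks. C7-C5 rises to a double bond and C3-O8 rises to a double bond, while O6-C7 drops to a single bond and C5-C3 drops to a single bond. The step drawn here, read from left to right, is a 1,5-shift of a silyl group between the two oxygens of a silyl enol ether of a 1,3-dicarbonyl compound.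

How high should the barrier be, judged from the structures alone? The forecaster reasoned that silicon would expand its coordination readily. It reasoned that a small unsubstituted silyl group would carry little penalty. The forecaster expected the ester group on C5 to withdraw some density from the central carbon. It concluded that silicon bridging the two oxygens would then be less stabilized, so the barrier should not be very low.

And the balance between the two sides? The forecaster reasoned that exchanging the places of methyl and ethyl between enol carbon and ketone carbon would change almost nothing. It expected a marginally uphill step, since the smaller acetyl ketone should gain less from alkyl substitution.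

Now you can turn to the numbers. Energies are given in electronic energy at ωB97M-V/def2-TZVP//B3LYP-D3(BJ)/def2-SVP in the gas phase, unless something else is named, and a barrier is counted from the reactant at its lowest located minimum. How high is the climb? The calculation gives a 5.7 kcal/mol barrier in electronic energy above the reactant at its lowest located minimum at ωB97M-V/def2-TZVP//B3LYP-D3(BJ)/def2-SVP in the gas phase. The blind forecast of 18.0 kcal/mol for the barrier in electronic energy above the reactant at its lowest located minimum at ωB97M-V/def2-TZVP//B3LYP-D3(BJ)/def2-SVP in the gas phase lies 12.3 kcal/mol over the calculated value.

What happens when you change the kind of energy? Zero-point energy comes in with a 5.9 kcal/mol barrier in electronic energy with zero-point energy above the reactant at its lowest located minimum at ωB97M-V/def2-TZVP//B3LYP-D3(BJ)/def2-SVP in the gas phase. For enthalpy you read a 5.3 kcal/mol barrier in enthalpy above the reactant at its lowest located minimum at ωB97M-V/def2-TZVP//B3LYP-D3(BJ)/def2-SVP in the gas phase. The harmonic treatment of free energy gives you a 6.4 kcal/mol barrier in free energy (harmonic, 1 atm) above the reactant at its lowest located minimum at ωB97M-V/def2-TZVP//B3LYP-D3(BJ)/def2-SVP in the gas phase.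

What are low modes after Grimme? Each vibration receives an entropy between that of a harmonic oscillator and that of a free rotor, closer to the rotor the softer the vibration, while zero-point energy and enthalpy stay harmonic. That treatment gives you a 6.4 kcal/mol barrier in free energy (low modes after Grimme, 1 atm) above the reactant at its lowest located minimum at ωB97M-V/def2-TZVP//B3LYP-D3(BJ)/def2-SVP in the gas phase.

Next comes the standard state. The harmonic treatment there comes to a 6.4 kcal/mol barrier in free energy (harmonic, 1 M) above the reactant at its lowest located minimum at ωB97M-V/def2-TZVP//B3LYP-D3(BJ)/def2-SVP in the gas phase. The low-mode treatment there comes to a 6.4 kcal/mol barrier in free energy (low modes after Grimme, 1 M) above the reactant at its lowest located minimum at ωB97M-V/def2-TZVP//B3LYP-D3(BJ)/def2-SVP in the gas phase.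

Where does the count start? Every barrier so far starts from the reactant at its lowest located minimum. The path has a starting point of its own, and from there you count a 4.8 kcal/mol barrier in electronic energy above the minimum at the reactant end of the path at ωB97M-V/def2-TZVP//B3LYP-D3(BJ)/def2-SVP in the gas phase.

Where does the step lead? The path shows a reaction energy of -1.0 kcal/mol in electronic energy between the minima at the two ends of the path at B3LYP-D3(BJ)/def2-SVP in the gas phase. It also shows a reaction energy of -0.9 kcal/mol in electronic energy between the minima at the two ends of the path at ωB97M-V/def2-TZVP//B3LYP-D3(BJ)/def2-SVP in the gas phase. The separate molecules show a reaction energy of 0.0 kcal/mol in electronic energy between the separate, relaxed molecules of the two sides at ωB97M-V/def2-TZVP//B3LYP-D3(BJ)/def2-SVP in the gas phase. The blind forecast of 0.5 kcal/mol for the reaction energy in electronic energy between the separate, relaxed molecules of the two sides at ωB97M-V/def2-TZVP//B3LYP-D3(BJ)/def2-SVP in the gas phase lies 0.5 kcal/mol over the calculated value and counts as a hit.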